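In `C=C(C)/[CH:4]=[N:9]/[C:1](=C)[O:8]O>>C=C(C)[CH:4]([N:9]=[C:1]=C)[O:8]O`, C4-O8 has to be made and C1-O8 has to be broken. What changes in this step is this: a carbon-oxygen bond forms, a carbon-oxygen bond breaks, a carbon-nitrogen single bond becomes a double bond and a carbon-nitrogen double bond becomes a single bond; the class of this step holds steps that start from one molecule, taken from a public data set and computed anew, that share one pattern of such changes with it. Of a structure only the changing bonds, and which of them have an atom in common, decide on membership; 9 non-hydrogen atoms is the largest member's size. The reactant is an open-chain imine whose nitrogen, N9, carries a substituted vinyl group. C4, the imine carbon, bears one hydrogen and an isopropenyl group, that is, a carbon with a methyl group and a methylene end; a double bond joins C4 to N9. N9 carries no hydrogen, and a single bond links it to C1. C1 is joined by a double bond to a methylene carbon, and a single bond joins it to O8. O8 belongs to a hydroperoxy group: it is bonded to a second oxygen atom, and that oxygen bears the hydrogen. The reacting atoms are C1, N9, C4 and O8, and at the saddle point they form a ring of four atoms. In the same step C4-N9 drops to a single bond and C1-N9 rises to a double bond. The product is a ketenimine that carries a hydroperoxy group on C4. C1 is now joined by double bonds to N9 and to its methylene carbon, and C4 bears a hydrogen, the isopropenyl group, N9 and O8, all through single bonds. B3LYP-D3(BJ)/def2-SVP for energies, geometries and harmonic frequencies alike, an ideal gas at 298.15 K and 1 atm; in this class one molecule passes through the saddle point, and barriers count from the minimum at the reactant end of the path. Three terms lead from the electronic barrier to the free energy of activation: zero-point energy, thermal enthalpy, and minus the temperature times the entropy, each as a change. In free energy the barrier of this step reads 54.7 kcal/mol, in electronic energy 56.6 kcal/mol: they differ by the correction, -1.9 kcal/mol. The class is counted over 66 steps: their median correction is -1.5 kcal/mol, and four in five of them fall between -2.9 kcal/mol and -0.5 kcal/mol; the step told here lies inside that range. Taking 1.5 kcal/mol off the electronic barrier of each of these steps gave the one in free energy to within 1.4 kcal/mol in at least four cases in five: the margin to keep. On this step the rule predicts 55.1 kcal/mol, the calculation finds 54.7 kcal/mol, 0.4 kcal/mol away, inside the margin.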